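`[F:1][C:4][F:3].COc1ccc(C(C)(C)[C:9]#[CH:7])cc1`

Two fluorine atoms, F1 and F3, sit on the carbene carbon C4, while on the alkyne a hydrogen sits on C7 and a quaternary carbon, bearing two methyl groups and a para-methoxyphenyl ring, sits next to C9, in the reaction as drawn: `[F:1][C:4][F:3].COc1ccc(C(C)(C)[C:9]#[CH:7])cc1>>COc1ccc(C(C)(C)[C:9]2=[CH:7][C@:4]2([F:1])[F:3])cc1`. The step drawn here, read from left to right, is an addition of a singlet carbene to an alkyne (a cyclopropene forms). The carbene is difluorocarbene, a species of three atoms in which C4 has F1 and F3 as its two neighbours and bears no hydrogen. The other molecule is a terminal alkyne, and its triple bond joins C7 and C9. C7 stands at the end of the chain and bears one hydrogen. C9 is the inner alkyne carbon and bears no hydrogen; its substituent is attached through the quaternary carbon. That quaternary carbon stands one bond away from C9 and lies outside the set of atoms whose bonds change. The methoxy group stands para to it on the benzene ring. The benzene ring, its methoxy group and the two methyl groups appear unchanged on both sides of the arrow. Each molecule is neutral as drawn, and the drawing shows no formal charge on any atom. Two bonds form, both at C4: C4-C7 and C4-C9. C7-C9 drops to a double bond. No bond is drawn as broken. What is new in the product is the three-membered ring of C4, C7 and C9, in which C4 now bears both fluorine atoms and two ring bonds. Counted from the separated molecules: electronic energies, gas phase, geometries from B3LYP-D3(BJ)/def2-SVP throughout. At B3LYP/def2-SVP this step's barrier is 10.2 kcal/mol, at B3LYP-D3(BJ)/def2-SVP 5.8 kcal/mol: a move by -4.4 kcal/mol. Its class, 35 steps computed alike, has a median of -4.8 kcal/mol for that change, with eight of ten from -5.2 kcal/mol to -4.3 kcal/mol: this step lies inside that span. For a next step of this class computed alike: add the class's median to the barrier at B3LYP/def2-SVP and allow for 0.5 kcal/mol: in eight of ten or more of these steps the sum lay that near the barrier at B3LYP-D3(BJ)/def2-SVP. On this step itself 10.2 kcal/mol with the median added gives 5.4 kcal/mol, 0.4 kcal/mol from the 5.8 kcal/mol at B3LYP-D3(BJ)/def2-SVP: within that allowance; taken as it is, the barrier at B3LYP/def2-SVP misses that at B3LYP-D3(BJ)/def2-SVP by 4.4 kcal/mol; this step is one of the 35 steps counted.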